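Start with what sits where. The azide `CC[N:9]=[N+:4]=[N-:2]` carries an ethyl group on N9; N4 is the middle nitrogen and N2 the terminal one, with no substituent on it. The alkene `C[C:5](C1CC1)=[CH2:1]` has a methyl group and a cyclopropyl group on C5, and C1 is a plain methylene end with two hydrogens. So one alkene carbon has two substituents and the other has none, and one azide end has a substituent and the other has none. That is the whole fork: two ways to lay the azide across the double bond.

One orientation is the substituted carbon at terminal nitrogen path: `CC[N:9]=[N+:4]=[N-:2].C[C:5](C1CC1)=[CH2:1]>>CC[N:9]1[N:4]=[N:2][C@:5](C)(C2CC2)[CH2:1]1`. Here N9-C1 forms and N2-C5 forms, giving `CCN1C[C@@](C)(C2CC2)N=N1`. The other orientation is the substituted carbon at substituted nitrogen path: `CC[N:9]=[N+:4]=[N-:2].C[C:5](C1CC1)=[CH2:1]>>CC[N:9]1[N:4]=[N:2][CH2:1][C@:5]1(C)C1CC1`. Here N9-C5 forms and N2-C1 forms, giving `CC[N:9]1[N:4]=[N:2][CH2:1][C@:5]1(C)C1CC1`. Two bonds form on each path, and each drawn product has a ring of five atoms, three nitrogens and two carbons. On both paths C1-C5 drops to a single bond, and so does N9-N4. In both drawn products C5 has four non-hydrogen neighbours: the methyl carbon, a cyclopropyl carbon, C1 and one nitrogen. What differs is whether that nitrogen is N2 or N9, the one with the ethyl group.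

Before any numbers, here is what one would expect from the structures alone. The forecaster reasoned that the alkene would be the electron-rich partner and the azide the electron-poor one. It reasoned that the occupied pi orbital of the alkene would be polarized toward C1, which would make C1 the nucleophilic carbon. C5 would be the carbon able to carry positive character during the approach. The cyclopropyl group should stabilise that character well, and the methyl group should help in the same direction. The forecaster thought that N2 would be the electrophilic end of the azide. The matched pairing would then put N2 onto C1 and N9 onto C5. The other orientation would force N2 onto C5 and N9 onto C1, and the forecaster judged that this would be a mismatch in both coefficient and charge. The forecaster expected that the substituted carbon at substituted nitrogen path would have the lower barrier. It guessed a size for the gap between the two barriers.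

Energies are given in electronic energy at ωB97M-V/def2-TZVP//B3LYP-D3(BJ)/def2-SVP in the gas phase and a barrier is counted from the separated molecules, unless something else is named. The blind forecast that the substituted carbon at substituted nitrogen path would have the lower barrier holds: the barrier in electronic energy above the separated molecules at ωB97M-V/def2-TZVP//B3LYP-D3(BJ)/def2-SVP in the gas phase on the substituted carbon at terminal nitrogen path, 21.1 kcal/mol, is higher than that on the substituted carbon at substituted nitrogen path, 20.0 kcal/mol. On the size of the gap, the blind forecast of 3.0 kcal/mol for the gap by which the substituted carbon at substituted nitrogen path would lie below the other, both barriers taken in electronic energy above the separated molecules at ωB97M-V/def2-TZVP//B3LYP-D3(BJ)/def2-SVP in the gas phase, came out 1.9 kcal/mol too large, which counts as a hit.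

Now the two transition states themselves. For the rest of these notes, by bond order is meant the Wiberg bond order in the IAO basis, by charge the IAO charge, at B3LYP-D3(BJ)/def2-SVP. In both, the reacting atoms form a ring of five atoms. Take the two forming bonds of one orientation: N2-C5 at the transition state of the substituted carbon at terminal nitrogen path, 2.18 Å, is longer than N9-C1, 2.14 Å. The other orientation gets the same look: N2-C1 at the transition state of the substituted carbon at substituted nitrogen path, 2.12 Å, is shorter than N9-C5, 2.20 Å. As for position along the path, the transition state is early in both paths.

Back to the barriers, with both saddle points in hand. In the calculation, the barrier in electronic energy above the separated molecules at ωB97M-V/def2-TZVP//B3LYP-D3(BJ)/def2-SVP in the gas phase of the substituted carbon at terminal nitrogen path lies 1.1 kcal/mol above that of the substituted carbon at substituted nitrogen path. Between the two orientations, the substituted carbon at substituted nitrogen path is favoured over the substituted carbon at terminal nitrogen path, of the paths computed.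

What sets the two saddle points apart? Start at the azide ends. At the substituted nitrogen, the charge on N9 at the transition state of the substituted carbon at terminal nitrogen path, -0.20 e, is more positive than that at the transition state of the substituted carbon at substituted nitrogen path, -0.23 e. At the terminal nitrogen, the charge on N2 at the transition state of the substituted carbon at substituted nitrogen path, -0.18 e, and that at the transition state of the substituted carbon at terminal nitrogen path, -0.19 e, are about the same. Then the alkene carbons. The optimised structure on one path has C5 with a charge of 0.07 e at the transition state of the substituted carbon at substituted nitrogen path and C1 with a charge of -0.31 e. Its counterpart has C5 with a charge of 0.02 e at the transition state of the substituted carbon at terminal nitrogen path and C1 with a charge of -0.27 e.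

Now the two ring products: the reaction energy in electronic energy between the separate, relaxed molecules of the two sides at ωB97M-V/def2-TZVP//B3LYP-D3(BJ)/def2-SVP in the gas phase on the substituted carbon at terminal nitrogen path, -32.5 kcal/mol, is lower than that on the substituted carbon at substituted nitrogen path, -30.6 kcal/mol. A second look at the two barriers: the barrier in electronic energy above the separated molecules at B3LYP-D3(BJ)/def2-SVP in the gas phase on the substituted carbon at terminal nitrogen path, 14.9 kcal/mol, is higher than that on the substituted carbon at substituted nitrogen path, 13.7 kcal/mol.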